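I start from the drawing: `CCN1[CH2:9][CH:3]=[CH:4][CH2:7]1>>CCn1[cH:9][cH:3][cH:4][cH:7]1.[H][H]`. On the left stands `CCN1[CH2:9][CH:3]=[CH:4][CH2:7]1`, a dihydropyrrole with an ethyl group on the ring nitrogen. That nitrogen is bonded directly to C9 and C7, the two methylene carbons that each give up a hydrogen, so each of these carbons has the nitrogen as a neighbour and the ethyl group two bonds away. On the other side, C9 is bonded to C3 and C7 to C4. C3 and C4 are the two carbons of the ring's double bond, and each carries one hydrogen. No substituent stands on any ring carbon. On the right stand `CCn1cccc1`, the pyrrole with the same ethyl group on its nitrogen, and `[H][H]`, dihydrogen.

The step drawn here, read from left to right, is a loss of dihydrogen from a five-membered ring (a 1,4-elimination across the ring).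

Now I take the ring atom by atom. It has five members: the nitrogen, C9, C3, C4 and C7. C9 carries two hydrogens, and H9 is the one that departs. C7 also carries two, and H7 is the one that departs. Each of these carbons keeps its other hydrogen. C9 and C7 share no bond; they are joined through the nitrogen on one side and through C3 and C4 on the other.

For the hydrogens there are three bonds to track. H9-C9 breaks. C7-H7 breaks. H9-H7 forms, and this new bond joins two hydrogens that started on separate carbons. One bond forms and two break, and the rest of the change runs through the carbon skeleton. C9-C3 rises to a double bond. C4-C7 rises to a double bond. C3-C4 drops to a single bond. Written with double bonds, the product ring has two of them, C9-C3 and C4-C7, in place of the single one between C3 and C4 in the starting ring. No ring bond breaks, so the ring stays closed, and the ethyl group stays on the nitrogen, untouched. All of these changes belong to the same step.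

A bond's progress is the share made of its change in Wiberg bond order from end to end of the path; the energies, electronic, in the gas phase, at B3LYP-D3(BJ)/def2-SVP, count from the minimum at the reactant end of the path. The barrier comes to 45.5 kcal/mol, the reaction energy to +1.5 kcal/mol. The saddle point in numbers: H9-H7 1.12 Å (bond order 0.39), H9-C9 1.50 Å (bond order 0.48) and C7-H7 1.50 Å (bond order 0.48). 45%: so far, on the mean, the three forming and breaking bonds have come at the saddle point; over 128 steps of the class, computed alike, the median is 47%, and the middle eight tenths run from 45% to 55%: this step lies at the lower edge of that span, within a point of its end. Cut in two at their median reaction energy, +10.1 kcal/mol, these steps part so: the less uphill half has its saddle points at a median of 45%, the other half at 48%: in this class the bonds have come less far at the saddle points of the less uphill steps; this step is of the less uphill half. Three classes computed alike, in the order of their median reaction energies, each with that median and with the median of how far the bonds have come at its saddle points: 274 steps of the kind a retro-Diels-Alder loss of dinitrogen from a 3,6-dihydropyridazine to a diene: -31.5 kcal/mol, 38%; 657 steps of the kind a 1,3-dipolar cycloaddition of a diazo compound to an alkene: -23.3 kcal/mol, 34%; this step's own class, 128 steps: +10.1 kcal/mol, 47%. A next step of this step's class has 8 points to allow for around the class's median: eight of ten or more of its steps keep within that; less far the less uphill that next step is. At the more reliable ωB97M-V/def2-TZVP the median reaction energy for the 1,3-dipolar cycloaddition of a diazo compound to an alkene would be about -31 kcal/mol in place of -23.3 kcal/mol.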